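The opening thought on seeing `Clc1ccc(/[CH:9]=[S+:4]/[O-:6])cc1.c1coc([C:1]#[CH:2])n1>>Clc1ccc([C@H:9]2[S:4][O:6][C:1](c3ncco3)=[CH:2]2)cc1` is plain enough: C9 has to bond to C2 and O6 has to bond to C1, and a ring closes through S4. The step drawn here, read from left to right, is a 1,3-dipolar cycloaddition of a sulfine (a thiocarbonyl oxide) to an alkyne. Partner A is `[O-:6]/[S+:4]=[CH:9]/c1ccc(Cl)cc1`, which bears S4, O6 and C9, and partner B is `[CH:2]#[C:1]c1ncco1`, which bears C1 and C2. C9 carries a hydrogen and the chlorophenyl ring, and S4 sits between C9 and O6. On the other side, C2 is the terminal alkyne carbon with its hydrogen, and C1 carries the oxazole ring. In the product, C1 and C2 are joined by a double bond, and S4 is held to C9 and to O6 by single bonds.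

The forecaster reasoned that C9 would be the nucleophilic end of the sulfine and would reach C2 ahead of O6 reaching C1. It reasoned that the oxazolyl group on C1 would make C2 the more electrophilic end, and it thought that O6 would be a weaker nucleophile heading for the more substituted carbon. The forecaster concluded that the carbon-carbon bond would be noticeably shorter at the transition state than the carbon-oxygen bond. The forecaster reasoned that a reactive sulfine and an acceptor-bearing alkyne would meet readily, but the bending of the alkyne and the lost conjugation with the aryl ring would still cost energy. It pictured partial bonds still long and an alkyne only moderately bent, and it judged that the transition state would be central.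

Now for the structure that the calculation finds. The saddle point has a single imaginary frequency of 420i cm-1, and its reacting atoms make a ring of five. The contact to the alkyne terminus sits at a C9-C2 distance of 2.05 Å at the transition state. The forecast of 2.18 Å for C9-C2 came out 0.13 Å too long, which counts as a hit. On the oxygen side, the optimised structure has an O6-C1 distance of 2.40 Å. The forecast of 2.40 Å for O6-C1 came out exactly right, which counts as a hit. For comparison with the finished ring, the path ends with a C9-C2 distance of 1.51 Å at the product end of the path and an O6-C1 distance of 1.36 Å.

How far have the bonds come? A word on the yardstick: bond orders are Wiberg bond orders in the IAO basis and charges are IAO charges, at B3LYP-D3(BJ)/def2-SVP. The two new bonds stand at a bond order of 0.43 for C9-C2 at the transition state and a bond order of 0.20 for O6-C1. Inside the partners, the calculation has a bond order of 2.41 for C2-C1, a bond order of 1.23 for C9-S4 and a bond order of 1.19 for O6-S4. As for progress, C9-C2 has made 42% of its change in bond order, and O6-C1 has made 19% of its change in bond order. The two forming bonds have made 30% of their change in bond order on average. The blind forecast that the transition state would be central does not hold: the saddle point is early. At the transition state, C9-C2 is further along than O6-C1, and of the stretching of the two forming bonds in the imaginary mode, C9-C2 makes up 80%.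

Next, what passes between the two molecules. Partner B has given up 0.03 e of charge at the transition state, and partner A has taken up 0.03 e of charge at the transition state. Turning to the frontier orbitals, the gap from the HOMO of partner A to the LUMO of partner B at B3LYP-D3(BJ)/def2-SVP, 5.0 eV, is larger than the gap from the HOMO of partner B to the LUMO of partner A at B3LYP-D3(BJ)/def2-SVP, 4.0 eV.

That leaves the energy, the number a synthetic chemist wants most. Energies are given in electronic energy at ωB97M-V/def2-TZVP//B3LYP-D3(BJ)/def2-SVP in the gas phase, unless something else is named, and a barrier is counted from the separated molecules. Bending the sulfine into shape takes 11.5 kcal/mol of electronic energy to distort partner A into its transition-state shape at B3LYP-D3(BJ)/def2-SVP in the gas phase. The alkyne side asks for 8.9 kcal/mol of electronic energy to distort partner B into its transition-state shape at B3LYP-D3(BJ)/def2-SVP in the gas phase. Against those costs stands an electronic interaction energy of -11.4 kcal/mol between the two distorted partners at the transition state at B3LYP-D3(BJ)/def2-SVP in the gas phase. Over the whole step, the calculation gives a reaction energy in electronic energy between the separate, relaxed molecules of the two sides at ωB97M-V/def2-TZVP//B3LYP-D3(BJ)/def2-SVP in the gas phase that comes to -54.5 kcal/mol. For the climb itself, on the geometries optimised at B3LYP-D3(BJ)/def2-SVP, the saddle point's and those of the minima on both sides, the barrier in electronic energy above the separated molecules in the gas phase comes to 8.9 kcal/mol at B3LYP-D3(BJ)/def2-SVP, 13.7 kcal/mol at PBE0-D3(BJ)/def2-TZVP, 15.2 kcal/mol at ωB97X-D/6-311+G(d,p), 13.4 kcal/mol at ωB97X-D/def2-SVP and 18.4 kcal/mol at ωB97M-V/def2-TZVP. The blind forecast of 17.0 kcal/mol for the barrier in electronic energy above the separated molecules at ωB97M-V/def2-TZVP//B3LYP-D3(BJ)/def2-SVP in the gas phase came out 1.4 kcal/mol too low, which counts as a hit.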